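`CC(C)[C:5](/[CH:7]=[N:8]/C)=[N+:2]=[N-:1]`

Read the drawing first, with the isopropyl group on C5, a hydrogen on C7 and the methyl group on N8: `CC(C)[C:5](/[CH:7]=[N:8]/C)=[N+:2]=[N-:1]>>CC(C)[c:5]1[cH:7][n:8](C)[n:1][n:2]1`. As drawn, from left to right, this step is a ring closure of an alpha-diazoimine to a 1,2,3-triazole. On the left stands one open-chain molecule. Its diazo group ends in N1, which bears a formal negative charge, next to N2, which bears a formal positive charge. The imine nitrogen N8 stands at the other end of the chain, joined to C7 by a double bond. On the right stands one molecule with no formal charges, built on a five-membered ring of two carbons and three nitrogens. The new bond is N8-N1, which joins the imine nitrogen to the end nitrogen of the diazo group and closes the ring. No bond is lost outright. N8-C7 and C5-N2 drop to single bonds, and C7-C5 gains double-bond character. The isopropyl group now stands on a ring carbon, C5, and the methyl group on a ring nitrogen, N8, with N1 as its new neighbour. For both reaction energies the reactant side's energy is taken off the product side's: a difference between the reactant and the product, each at its lowest located minimum; a single level serves throughout, B3LYP-D3(BJ)/def2-SVP in the gas phase, for geometries and harmonic frequencies too; the class is one in which one molecule becomes another; 298.15 K, every species an ideal gas at 1 atm. This step's reaction energy: -22.2 kcal/mol in electronic energy, -19.6 kcal/mol in free energy; the correction is +2.6 kcal/mol. By itself the entropy term is +1.2 kcal/mol: no molecule is gained or lost, so little free motion is traded for vibration or back; the remaining +1.4 kcal/mol of the correction comes from zero-point energy and thermal enthalpy. Taking every class together, over 14,077 computed steps in which one molecule becomes another, none larger than 26 non-hydrogen atoms, the corrections centre on a median of 0.0 kcal/mol, with four in five between -1.7 kcal/mol and +2.8 kcal/mol; without a class to go by, the estimate is the electronic reaction energy itself, give or take 2.8 kcal/mol. In this one class 92 steps are counted: median correction +3.1 kcal/mol, four fifths of them between +2.3 kcal/mol and +3.7 kcal/mol; this step lies inside that range. The reaction energy in free energy of a further step of this class is estimated by its electronic reaction energy plus 3.1 kcal/mol, the margin being 0.8 kcal/mol, as far as that range reaches from the median; a margin here is on the correction alone, not on the reaction energy's own accuracy. This step by the coarser rule: -22.2 kcal/mol unchanged, against -19.6 kcal/mol from the calculation, a gap of 2.6 kcal/mol, inside that rule's margin of 2.8 kcal/mol. The class's rule, worked likewise: -22.2 kcal/mol plus 3.1 kcal/mol gives -19.1 kcal/mol, 0.5 kcal/mol from the computed -19.6 kcal/mol, inside the class's margin of 0.8 kcal/mol; the nearer estimate is the class's.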